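Read from the labelled atoms of `[NH:5]=[CH2:9].C=[C:1](C)[C:7](=O)NO>>C=[C:1](C)[CH2:9][NH:5][C:7](=O)NO`, the bonds to be made are C9-C1 and N5-C7, and the bond to be broken is C7-C1. The bonds that change in this step: a carbon-carbon bond forms, a carbon-nitrogen bond forms, a carbon-carbon bond breaks and a carbon-nitrogen double bond becomes a single bond; the members of its class, steps that start from two molecules, drawn from a public data set and recomputed here, share this pattern. Of a structure only the changing bonds, and which of them have an atom in common, decide on membership; 10 non-hydrogen atoms is the largest member's size.

One reactant, `[CH2:9]=[NH:5]`, is methanimine: C9 is a carbon with two hydrogens, double-bonded to N5, and N5 bears one hydrogen. The other reactant, `C=[C:1](C)[C:7](=O)NO`, is a hydroxamic acid. Its C1 is an alkene carbon, double-bonded to a terminal methylene carbon and carrying a methyl group, and its remaining bond runs to the carbonyl carbon C7. Besides the carbonyl oxygen, C7 bears a nitrogen that holds one hydrogen and a hydroxyl group. Both molecules are neutral, and neither contains a ring. At the saddle point, the reacting atoms C1, C7, N5 and C9 form a ring of four atoms. In the same step, C9-N5 drops to a single bond. In the product, `C=[C:1](C)[CH2:9][NH:5][C:7](=O)NO`, the two atoms of the imine stand between C1 and C7. C1 now bears C9 in place of the carbonyl carbon, N5 bears C9, C7 and one hydrogen, and C7 now carries two nitrogens, as in a urea, one of them with the hydroxyl group.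

Barriers from the separated molecules, in electronic energy, in the gas phase, on geometries optimised at B3LYP-D3(BJ)/def2-SVP. From M06-2X/def2-TZVP to ωB97M-V/def2-TZVP this step's barrier goes from 67.1 kcal/mol to 67.5 kcal/mol: by +0.4 kcal/mol. That move has a median of +0.6 kcal/mol in its class (44 steps computed alike) and runs from -0.8 kcal/mol to +1.2 kcal/mol in eight of ten: this step lies inside that span. A median move of +0.6 kcal/mol is less than the scatter around it: the allowance counts for more than the median; what carries over to a next step computed alike is the barrier at M06-2X/def2-TZVP plus the class's median, with an allowance of 1.4 kcal/mol, as an estimate of the barrier at ωB97M-V/def2-TZVP: the sum lay that near in eight of ten or more of the steps counted. Taken as it is, this step's barrier at M06-2X/def2-TZVP misses the one at ωB97M-V/def2-TZVP by 0.4 kcal/mol; the class's median added gives a sum of 67.7 kcal/mol, 0.2 kcal/mol away: within the allowance. The 44 steps counted include this step.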